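In `[Cl:2][C:9][Cl:7].FC(F)(F)C[C:4]#[CH:5]>>FC(F)(F)C[C:4]1=[CH:5][C@:9]1([Cl:2])[Cl:7]`, the bonds to be made are C9-C5 and C9-C4, and the bond whose drawn order changes is C5-C4. As drawn, from left to right, this step is an addition of a singlet carbene to an alkyne (a cyclopropene forms).

One partner is dichlorocarbene. Its carbon atom, C9, carries two chlorine atoms, Cl2 and Cl7, and is bonded to nothing else, which leaves C9 with two bonds as drawn. The other partner is a terminal alkyne, with a triple bond between C4 and C5. At C5 stands one hydrogen atom. At C4 stands a methylene group, and the carbon of that methylene group is bonded to a trifluoromethyl group. The two ends of the triple bond therefore carry different things: a hydrogen atom on C5, a carbon chain on C4. The three fluorine atoms stand on the carbon next but one to C4, and the chain between them and C4 is saturated. Both new bonds start at the same atom, C9, and they reach the two ends of the one triple bond. No bond breaks in this step. C5-C4 drops from a triple to a double bond, and C4 and C5 stay bonded to each other. The methylene group and the trifluoromethyl group take part in none of these bond changes. The product holds a new three-membered ring of C4, C5 and C9, a cyclopropene with its double bond between C4 and C5. C9 now bears four single bonds, to Cl2, Cl7, C4 and C5, and the chain on C4 and the hydrogen atom on C5 stand where they stood in the alkyne.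

Geometries from B3LYP-D3(BJ)/def2-SVP; on them electronic energies in the gas phase, barriers from the complex of the two partners. Counted from the separated molecules this step's barrier at B3LYP-D3(BJ)/def2-SVP is negative, -0.6 kcal/mol: the two first bind to a complex 4.8 kcal/mol below them, and the saddle point still lies below where they started; so the barriers here count from that complex. Keep basis-set superposition in mind: with a double-zeta basis, partners that sit close use each other's basis functions, so the complex and the saddle point both come out a few kcal/mol too low relative to the separated molecules. This step's barrier reads 4.2 kcal/mol at B3LYP-D3(BJ)/def2-SVP and 7.8 kcal/mol at ωB97M-V/def2-TZVP, a move by +3.6 kcal/mol. Of its class 111 steps are computed alike: for them that move has a median of +3.5 kcal/mol, and eight of ten lie between +2.4 kcal/mol and +5.5 kcal/mol: this step lies inside that span. The barrier at B3LYP-D3(BJ)/def2-SVP with the class's median added came within 2.0 kcal/mol of the barrier at ωB97M-V/def2-TZVP in eight of ten or more of these steps: allow for as much on a next step of the class. For this step the sum is 7.7 kcal/mol and the barrier at ωB97M-V/def2-TZVP 7.8 kcal/mol: 0.1 kcal/mol apart, within the allowance; without the median added the miss is 3.6 kcal/mol; this step is one of the 111 steps counted.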